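How far is the reaction energy of this step corrected, which way, and what can I carry over to a further step?

Start with the ring of five atoms in which the bonds change, labelled here: `[CH2:2]=[S+:9][O-:6].C[C:1]#[CH:5]>>C[C:1]1=[CH:5][CH2:2][S:9][O:6]1`. As drawn, from left to right, this step is a 1,3-dipolar cycloaddition of a sulfine (a thiocarbonyl oxide) to an alkyne.

On the left stand two molecules. The sulfine `[CH2:2]=[S+:9][O-:6]` is a chain of three atoms: its methylene end C2 is double-bonded to S9, S9 carries a positive formal charge, and O6, at the other end, carries a negative formal charge. The alkyne `[CH:5]#[C:1]C` has its triple bond between C1 and C5, with a methyl group on C1 and a hydrogen on C5. On the right stands one molecule, `C[C:1]1=[CH:5][CH2:2][S:9][O:6]1`, a ring with no formal charges. Two bonds are new there: C2-C5 joins the methylene end to the alkyne carbon with the hydrogen, and O6-C1 joins the oxygen to the alkyne carbon with the methyl group. C2-S9 drops to a single bond. C1-C5, a triple bond on the left, is a double bond on the right.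

Energies, geometries and harmonic frequencies alike come from B3LYP-D3(BJ)/def2-SVP, gas phase; in this class two molecules become one; both reaction energies are differences between the separate, relaxed molecules of the two sides, product side less reactant side. For this step the calculation gives a reaction energy of -66.3 kcal/mol in electronic energy and of -61.2 kcal/mol with zero-point energy: its correction is +5.1 kcal/mol. Zero-point energy is what vibrations hold even at absolute zero; one molecule made from two has more vibrations than the two had together. Whatever the class, over 22,029 computed steps in which two molecules become one, the largest with 28 non-hydrogen atoms, the middle one of the corrections is +4.5 kcal/mol; four in five stay between +3.4 kcal/mol and +5.6 kcal/mol; a step of an unknown class can go by this: add 4.5 kcal/mol to its electronic reaction energy, give or take 1.1 kcal/mol. That count is mostly of cycloadditions, though, and a whole class of any kind can lie outside its margin. Among 679 counted steps of this class the median correction is +4.3 kcal/mol; +3.8 kcal/mol to +4.8 kcal/mol holds four in five; this step's own correction lies over that range. The class's rule gives a further step's reaction energy with zero-point energy as its electronic reaction energy plus 4.3 kcal/mol, give or take 0.5 kcal/mol, as far as that range reaches from the median; both margins are on the correction between the two kinds of energy, neither on the level's own error. For this step the coarser estimate is -61.8 kcal/mol, the computed value -61.2 kcal/mol: 0.6 kcal/mol away, inside the coarser rule's margin of 1.1 kcal/mol. The class's rule, worked likewise: -66.3 kcal/mol plus 4.3 kcal/mol gives -62.0 kcal/mol, 0.8 kcal/mol from the computed -61.2 kcal/mol, outside the class's margin of 0.5 kcal/mol; the nearer estimate is the coarser one. The def2-SVP basis is too small for the bonds of oxidised sulfur. This step's electronic reaction energy is better taken from ωB97M-V/def2-TZVP, which on the same geometries gives -53.4 kcal/mol.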